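Look at the step as drawn, and start with what sits on the reacting atoms: `C[BH-:7](C)[N+:5](c1ccc(Cl)cc1)=[CH2:4]>>C[B:7](C)[N:5](c1ccc(Cl)cc1)[CH3:4]`. Boron B7 carries two methyl groups and the hydrogen H7, and its fourth neighbour is N5. N5 carries a phenyl ring with a chlorine para to it, and a double bond joins it to C4, a methylene end. As drawn, from left to right, this step is a hydride shift from boron to carbon in the Lewis adduct of a borane and an imine. The step starts from the Lewis adduct of the borane and the imine, and the B-N bond stays; the saddle point and the path are computed here for that adduct alone, in the gas phase.

What, then, is the reactant? It is one molecule with two formal charges, minus on B7 and plus on N5. And the product? It is a neutral molecule, with a formal charge on none of its atoms. Which bond is new on the product side? You find one, H7-C4. Which bond is gone? B7-H7 breaks: H7 passes from boron to carbon. And the double bond? C4-N5 drops to a single bond. What do the reacting atoms look like on the right-hand side? C4 has three hydrogens, the former H7 among them, and stands as a methyl group on N5. N5 has three neighbours: C4, the chlorinated ring and B7. B7 has three neighbours as well: its two methyl groups and N5.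

By reaction energy is meant the difference between the reactant and the product, each at its lowest located minimum; the comparison is of electronic energies in the gas phase; one set of geometries, optimised at B3LYP-D3(BJ)/def2-SVP, serves both levels. This step's reaction energy reads -37.6 kcal/mol at B3LYP-D3(BJ)/def2-SVP and -36.4 kcal/mol at B3LYP-D3(BJ)/def2-TZVP: a shift of +1.2 kcal/mol. For this class (90 counted steps), the same change of level shifts the reaction energy by +1.3 kcal/mol in the median, by +0.9 kcal/mol to +1.6 kcal/mol in eight of ten; among those counted, this step lies inside that span. For a further step of this class, its reaction energy at B3LYP-D3(BJ)/def2-SVP plus 1.3 kcal/mol stands for the one at B3LYP-D3(BJ)/def2-TZVP, allowing 0.4 kcal/mol (how far that span reaches from its median); that margin is on the change of level alone. Applied to this step, the rule turns -37.6 kcal/mol into -36.3 kcal/mol (plus 1.3 kcal/mol); the value computed at B3LYP-D3(BJ)/def2-TZVP is -36.4 kcal/mol; the two values lie 0.1 kcal/mol apart, inside the margin.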